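How do I set two reactions that share no molecule next to each other, and what do I look at in each?

Take one pair and begin with the drawings: the first reaction is `C[OH:6].[H]/N=C\[N:8]=[CH2:12]>>[H]/N=C\[N:8]([O:6]C)[CH3:12]`, and the second reaction is `CC(N)[NH:10][CH3:2].[NH:1]=[CH2:3]>>CC(N)[NH:10][CH2:3][NH:1][CH3:2]`. The tags on the atoms let us follow each atom across the arrow, and each set of tags belongs to its own reaction. Read each drawing the same way: what goes in, which bonds change, what stands at the end.

Start with the first reaction. Methanol goes in: a methyl group on the oxygen O6, and on that same oxygen the hydrogen H6. Beside it stands an open chain of four heavy atoms with two double bonds: a nitrogen carrying a hydrogen, double-bonded to a carbon with its own hydrogen, then N8, double-bonded to the methylene end C12. Now follow H6. O6-H6 breaks, and C12-H6 forms, turning the methylene end into a methyl group. N8-O6 forms, and the methoxy group is now bonded to N8. C12-N8 drops to a single bond. The imine end of the chain, with its hydrogen on nitrogen, stays as drawn on both sides of the arrow. What stands at the end is a nitrogen, N8, bonded to a methyl group, a methoxy group and the imine carbon. At the transition state the reacting atoms O6, H6, C12 and N8 form a ring of four atoms.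

Each barrier is counted from the separated molecules; all stand at ωB97M-V/def2-TZVP on geometries from B3LYP-D3(BJ)/def2-SVP in the gas phase. Zero-point and thermal terms come from a frequency calculation at B3LYP-D3(BJ)/def2-SVP, at 298.15 K. The barrier of the first reaction, kind by kind, in kcal/mol: 75.9 (electronic energy), 73.7 (with zero-point energy), 72.9 (enthalpy), 84.9 (free energy, harmonic, 1 atm), 83.1 (free energy, low modes after Grimme, 1 M).

Turn to the second reaction. The amine on the left has a carbon bearing a hydrogen, a methyl group, an amino group and N10, and N10 carries a hydrogen and the methyl group C2. Beside it stands methanimine: the methylene carbon C3, double-bonded to N1, which carries a hydrogen. Here a whole methyl group travels. C2-N10 breaks, and C2-N1 forms: the methyl group has left N10 for N1. C3-N10 forms, and C3-N1 drops to a single bond. What stands at the end is an open chain in which the methylene carbon C3 links N10 and N1, N1 bears the methyl group C2, and the carbon with its methyl and amino groups stays as drawn. Every hydrogen stays on the atom that carries it in the drawing. At the transition state the reacting atoms N10, C2, N1 and C3 form a ring of four atoms.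

From electronic energy to free energy, the second reaction's barrier in kcal/mol reads 72.6 (electronic energy), 73.4 (zero-point energy added), 72.4 (enthalpy), 84.8 (free energy, harmonic, 1 atm), 83.2 (free energy, low modes after Grimme, 1 M).

At 298.15 K a move of the standard state from 1 atm to 1 M takes 1.9 kcal/mol (RT ln 24.46) off both free-energy barriers: two molecules become one saddle point in each reaction. The low modes' treatment after Grimme moves the first reaction's barrier by +0.1 and the second's by +0.3 kcal/mol in the last step, apart from the standard state.

Back to the drawings. In each reaction two new bonds form, one bond breaks, and a carbon-nitrogen double bond drops to a single bond. In each, four reacting atoms make up a ring at the transition state. The travelling atom is where the drawings part: in the first reaction it is a hydrogen going from oxygen to carbon, in the second reaction a methyl carbon going from nitrogen to nitrogen. Oxygen stands among the reacting atoms of the first reaction, while the second reaction has carbon and nitrogen there. The end points differ too: the first reaction finishes with a new nitrogen-oxygen bond, the second with two nitrogens joined through a methylene carbon. Hydrogens are spread over both drawings, on methyl groups, on carbons of the chains and on nitrogens, and the first reaction also has one on the oxygen of methanol.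

With the two drawings next to each other, in the first reaction a hydrogen is among the atoms whose bonds form or break, in the second reaction none is; both start from two molecules and end as one; the two are paired because their electronic barriers lie within 5.0 kcal/mol, their heavy atoms within three, they share no molecule and are not of one class.

The first reaction's barrier is the higher by 3.3 kcal/mol in electronic energy; in free energy (low modes after Grimme, 1 M) no more than 1.0 kcal/mol lies between the two.

Zero-point energy changes the first reaction's barrier less the second's by -3.0, the step to enthalpy by +0.2, the step to free energy by -0.4 and the last step by -0.2 kcal/mol: -3.4 kcal/mol in all, from +3.3 kcal/mol in electronic energy to -0.1 kcal/mol in free energy (low modes after Grimme, 1 M); a plus raises the first reaction's barrier against the second's.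

The largest of the four parts is that of zero-point energy; in 57 of every 100 pairs of this kind (a hydrogen at the changing bonds in one reaction alone; both from two molecules to one) chosen as this one is, computed alike, in which one step leads at all, the same step leads.

Zero-point energy shifts the first reaction's barrier by -2.2 and the second reaction's by +0.8 kcal/mol; the lower of the two steps is the first reaction's.

O6-H6 is the hydroxyl bond of methanol, on the left of the arrow in its drawing, the bond that breaks when H6 moves to C12.

Counted off the drawings, the first reaction has eight bonds to hydrogen at its start and the second thirteen.

The first reaction has eight modes above 2,500 cm-1 in the two separate molecules and seven at the saddle point; the second has thirteen and thirteen; in both the first count equals the number of bonds to hydrogen atoms; the first reaction has one such mode fewer at its saddle point and one bond to hydrogen that breaks, O6-H6; the second reaction has none fewer and none that breaks.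

Of the two zero-point steps the modes above 2,500 cm-1 give -5.4 in the first reaction and +0.3 kcal/mol in the second, the lower in the first reaction; all other modes together give +3.2 in the first and +0.5 kcal/mol in the second.

As in 67 of 100 pairs of this kind, the reaction with a hydrogen among the atoms whose bonds form or break has the lower zero-point step; this share is counted over all pairs of the kind, and asks only which zero-point step is the lower.

The modes above 2,500 cm-1 are the stretches of the bonds to hydrogen; in the first reaction the hydrogen whose bond breaks has no such stretch at the saddle point, and that stretch's zero-point energy comes off the barrier; of the gap of 5.7 kcal/mol that the modes above 2,500 cm-1 put between the two zero-point steps, all other modes together close 2.7 kcal/mol again.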